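Question: for the ring expansion of `[CH:9]#[C:6][c:2]1ccc[o:1]1` to `C1=C=COC=CC=1`, how does the computed barrier depend on the level at which the energy is evaluated?

One bond has to be made and one has to go. C9-O1 forms, and C2-O1 breaks. With labels the step is `c1c[o:1][c:2]([C:6]#[CH:9])c1>>C1=C[O:1][CH:9]=[C:6]=[C:2]=C1`. In the reactant O1 belongs to a five-membered ring and is bonded to C2, which carries the ethynyl group made of C6 and C9. O1 gives up its place at C2 and attaches to C9, the terminal carbon of that group. C6 and C9 thereby become members of the ring, so the product ring has seven members. As drawn, C9-C6 drops to a double bond from a triple one, and C6-C2 rises to a double bond. O1, C2, C6 and C9 are the reacting atoms, and at the saddle point they form a ring of four atoms.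

The saddle point and the minima on both sides of it were optimised at B3LYP-D3(BJ)/def2-SVP in the gas phase. The two other levels are single points on those same structures. A convention is needed here: unless something else is named, an energy here is an electronic energy at B3LYP-D3(BJ)/def2-SVP in the gas phase, and a barrier is counted from the minimum at the reactant end of the path.

What is open? What does each of the two other levels do to the barrier, and by how much? What are the barriers themselves? What does each level give for the reaction energy?

The shifts are taken in turn. According to the calculation, going from B3LYP-D3(BJ)/def2-SVP to M06-2X/def2-TZVP//B3LYP-D3(BJ)/def2-SVP, in electronic energy in the gas phase, raises the barrier, counted from the minimum at the reactant end of the path, by 9.6 kcal/mol. For the other single-point level, going from B3LYP-D3(BJ)/def2-SVP to ωB97M-V/def2-TZVP//B3LYP-D3(BJ)/def2-SVP, in electronic energy in the gas phase, raises the barrier, counted from the minimum at the reactant end of the path, by 8.3 kcal/mol.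

Now the barriers, in the same order of levels: with the saddle point and the minima on both sides kept as optimised at B3LYP-D3(BJ)/def2-SVP, the barrier in electronic energy above the minimum at the reactant end of the path in the gas phase comes to 83.8 kcal/mol at B3LYP-D3(BJ)/def2-SVP, 93.5 kcal/mol at M06-2X/def2-TZVP and 92.1 kcal/mol at ωB97M-V/def2-TZVP.

The reaction energies remain. The geometry's own level yields a reaction energy in electronic energy between the minima at the two ends of the path at B3LYP-D3(BJ)/def2-SVP in the gas phase that comes to 60.8 kcal/mol. Next comes a reaction energy in electronic energy between the minima at the two ends of the path at M06-2X/def2-TZVP//B3LYP-D3(BJ)/def2-SVP in the gas phase that comes to 64.7 kcal/mol. The third entry is a reaction energy in electronic energy between the minima at the two ends of the path at ωB97M-V/def2-TZVP//B3LYP-D3(BJ)/def2-SVP in the gas phase that comes to 64.5 kcal/mol.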